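In `COc1cc[n:3]cc1.CC(C)[CH2:9][Br:7]>>COc1cc[n+:3]([CH2:9]C(C)C)cc1.[Br-:7]`, the ring nitrogen N3 has a methoxy group on the ring position opposite it, while C9 is a methylene carbon that carries Br7 and an isopropyl group. On the right-hand side N3 bears a formal positive charge and is bonded to C9, and Br7 stands alone as an anion. So N3-C9 forms and C9-Br7 breaks.

The step drawn here, read from left to right, is a Menshutkin-type alkylation of an azine at nitrogen by an alkyl halide.

From the structures one would expect the methoxy group to raise the nucleophilicity of N3. The forecaster assumed that the charge arriving on the ring would be easier to bear with that group in place. Both effects should ease the barrier. The forecaster reasoned that the branch next to C9 should slow the backside attack and push the barrier up again. The forecaster concluded that the barrier could be estimated by weighing the one effect against the other.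

The forecaster pictured a single displacement at C9 through one saddle point. A path of one stage would be the result. The forecaster thought bromide a good leaving group with a weak bond to carbon, so C9-Br7 should change before N3-C9. It reasoned that the new nitrogen-carbon bond would be short and strong. The forecaster expected the transition state to sit midway between the two ends of the path.

For what follows, energies are given in electronic energy at B3LYP-D3(BJ)/ma-def2-SVP (with p functions on hydrogen) in a conductor-like polarizable continuum model of acetonitrile, unless something else is named, and a barrier is counted from the complex of the two partners; the geometries were optimised in that medium too. By bond order is meant the Wiberg bond order in the IAO basis, by charge the IAO charge.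

For the two bonds at C9, at 25% of the stretch of the path in which the bonds change the electronic energy at B3LYP-D3(BJ)/ma-def2-SVP (with p functions on hydrogen) in a conductor-like polarizable continuum model of acetonitrile is 15.6 kcal/mol above the complex of the two partners, with N3-C9 at 2.47 Å (bond order 0.12), C9-Br7 at 2.29 Å (0.72).

Where does the transition state lie? The transition state lies at 41% of the stretch of the path in which the bonds change. The blind forecast that the transition state would be central does not hold: the two forming and breaking bonds have made 35% of their change in bond order at the transition state, on average: by that measure (under 40% early, over 60% late) it is early; where it lies on the way, in per cent of the stretch, is another measure. At the transition state, C9-Br7 is further along than N3-C9. On the matter of sequence, the blind forecast that C9-Br7 would change before N3-C9 along the path has the numbers leaning in its favour: they put C9-Br7 ahead, though not by enough on every measure for a firm call.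

How high is the climb to the transition state? The calculation gives a barrier in electronic energy above the complex of the two partners at ωB97M-V/def2-TZVP//B3LYP-D3(BJ)/ma-def2-SVP (with p functions on hydrogen) in a conductor-like polarizable continuum model of acetonitrile that comes to 22.2 kcal/mol. Next to it stands a barrier in electronic energy above the complex of the two partners at B3LYP-D3(BJ)/ma-def2-SVP (with p functions on hydrogen) in a conductor-like polarizable continuum model of acetonitrile that comes to 17.3 kcal/mol. The blind forecast of 23.0 kcal/mol for the barrier in electronic energy above the complex of the two partners at B3LYP-D3(BJ)/ma-def2-SVP (with p functions on hydrogen) in a conductor-like polarizable continuum model of acetonitrile was 5.7 kcal/mol too high.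

Returning to N3-C9 and C9-Br7, at 75% of the stretch of the path in which the bonds change the electronic energy at B3LYP-D3(BJ)/ma-def2-SVP (with p functions on hydrogen) in a conductor-like polarizable continuum model of acetonitrile is 5.7 kcal/mol above the complex of the two partners, with N3-C9 at 1.90 Å (bond order 0.66), C9-Br7 at 2.82 Å (0.11).

The point at 75% of that stretch is not the path's end: its energy stands 32.1 kcal/mol above the minimum at the product end of the path. The step has a reaction energy in electronic energy between the minima at the two ends of the path at B3LYP-D3(BJ)/ma-def2-SVP (with p functions on hydrogen) in a conductor-like polarizable continuum model of acetonitrile that comes to -26.4 kcal/mol. The blind forecast that the path would run in one stage holds: the path has a single stage.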